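`Clc1cccc([S@@:4]([CH2:8][CH:9]=[CH2:2])=[O:5])c1`

Sulfur S4 carries three groups as drawn: O5 by a double bond, a meta-chlorophenyl ring, and an allyl chain through its methylene carbon C8. The step as drawn is `Clc1cccc([S@@:4]([CH2:8][CH:9]=[CH2:2])=[O:5])c1>>Clc1cccc([S:4][O:5][CH2:2][CH:9]=[CH2:8])c1`. As drawn, from left to right, this step is a [2,3]-sigmatropic rearrangement of an allylic sulfoxide or selenoxide (the Mislow-Evans type). The reactant is an allyl aryl sulfoxide with a stereocentre at S4. C8 is bonded to S4 and to the alkene carbon C9, and C2 is the terminal methylene of the alkene. C8, C9 and C2 bear only hydrogens beyond the chain itself. The chlorine stands on the aromatic ring, meta to S4. The product is a sulfenate ester in which S4 has two neighbours, the ring carbon and O5, and is no longer a stereocentre. C2-O5 forms and C8-S4 breaks. C9-C8 rises to a double bond, while C2-C9 and S4-O5 each drop to a single bond. At the saddle point the reacting atoms S4, O5, C2, C9 and C8 form a ring of five atoms. In the product C2 is the methylene on O5 and C8 is the new alkene terminus. The zero of every barrier is the reactant at its lowest located minimum; no structure was relaxed in a solvent model: each such model acts on the gas-phase geometries as they are; the barriers told here are electronic energies, all at B3LYP-D3(BJ)/def2-SVP. For this step the calculation gives a barrier of 11.4 kcal/mol in the gas phase and of 12.8 kcal/mol in a conductor-like polarizable continuum model of toluene: the change of medium shifts the barrier by +1.4 kcal/mol. In the class as counted, 157 steps, eight of ten shifts lie from +1.0 kcal/mol to +1.8 kcal/mol, around a median of +1.5 kcal/mol; this step is one of the counted; it lies within that span. When a further step of the class is taken up, its barrier in the gas phase plus 1.5 kcal/mol stands for the one in the conductor-like model of toluene; the margin on that is 0.5 kcal/mol, the span's greatest distance from the median; no error of a continuum model is in that margin, only the spread of the shift. With this step's own numbers the rule reads 11.4 kcal/mol plus 1.5 kcal/mol, or 12.9 kcal/mol, while the conductor-like model of toluene gives 12.8 kcal/mol; the two lie 0.1 kcal/mol apart, inside the margin; the barrier in the gas phase, left as it is, lies 1.4 kcal/mol from the value computed in the conductor-like model of toluene. B3LYP-D3(BJ)/def2-SVP puts this step's gas-phase barrier too low: on the same geometries ωB97M-V/def2-TZVP gives 23.6 kcal/mol.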